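How high is the barrier to turning the amide bond that sits beside the ketone in this molecule? The structure is `C[C:6](=[O:4])[C:5](=[O:1])[NH:3][c:7]1cc2sc(NC(=O)c3cc4ccccc4[nH]3)nc2c[cH:8]1`. What happens here is a rotation about the carbon-nitrogen bond of an N-aryl amide. The bond in question joins C5, a carbonyl carbon bearing O1, to N3, which holds H3 and the aromatic carbon C7. On the carbon side of the axis stands C6, a ketone carbon bearing O4 and a methyl group, bonded directly to C5. On the nitrogen side, C7 belongs to the benzene ring of a benzothiazole, with C8 as a ring neighbour. The thiazole ring carries a further amide, whose acyl group is an indole attached through the carbon beside its ring nitrogen. That amide and the indole stand at the far end of the molecule from the turning bond. The origin of both geometries and energies is OrbMol v2 (a neural network potential).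

The drawing leaves several matters open. Which groups change sides about C5-O1? Does N3 keep its bonds in a single plane during the turn? Do the neighbouring bonds stay still, or do they turn too? What happens to the contact between H3 and O4? How much energy does the top cost, and where does the final form lie?

The ends of the exchange come first. C7 and H3 trade places: C7 is on the side of O1 in the starting form, H3 in the final form. The dihedral angle O1-C5-N3-H3 is about 180° in the starting form, 69° at the top of the barrier and about 5° in the final form. The torsion O1-C5-N3-C7 reads -62° at the top of the barrier, against about 0° in the starting form and about -170° in the final form. At the top of the barrier C7 and H3 straddle the carbonyl plane and lean toward O1. The bond itself and its nitrogen come next. C5-N3 is 1.35 Å in the starting form, 1.43 Å at the top of the barrier and 1.36 Å in the final form. The angle sum at N3 moves from 360° through about 340° at the top of the barrier to 360°. In the starting form H3···O4 is 2.1 Å, at the top of the barrier 3.5 Å, in the final form 3.8 Å. The neighbouring bonds join in. A turn about C6-C5 comes with the motion. C5-C6 passes from 1.55 Å in the starting form to 1.55 Å at the top of the barrier and to 1.54 Å in the final form. N3-C7 turns as well on the way. The twist about N3-C7 (zero when flat) is about 5° in the starting form, about 40° at the top of the barrier and about 50° in the final form.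

The energies complete the account. The measure is gas-phase electronic energy, from the starting minimum. The path from the start crosses a barrier of 23.6 kcal/mol. The barrier comes from one initial conformer. Counted from the start, the final form is 7.3 kcal/mol higher. OrbMol v2 approximates ωB97M-V in def2-TZVPD. The same summit presents a barrier of 16.3 kcal/mol for the way back. Only one of the two ways over the top was computed.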